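The question is what stands at the reacting atoms of `[cH:10]1[cH:8][n:5][n:3][cH:7][n:6]1.COB(OC)/[CH:2]=[CH:9]/C>>COB(OC)[C@H:2]1[C@H:8]2[CH:10]=[N:6][C@H:7]([N:3]=[N:5]2)[C@@H:9]1C`, and which bonds are new and which are gone on the product side. On the alkene `C/[CH:9]=[CH:2]/B(OC)OC`, C2 carries one hydrogen and a boron atom with two methoxy groups, and C9 carries one hydrogen and a methyl group. In the triazine `[cH:10]1[cH:8][n:5][n:3][cH:7][n:6]1`, C8 carries one hydrogen and has N5 and C10 as ring neighbours, and C7 carries one hydrogen and has N3 and N6 as ring neighbours. The step drawn here, read from left to right, is a Diels-Alder reaction of an azine with an alkene. The two molecules join into the single product `COB(OC)[C@@H:2]1[C@@H:9](C)[C@@H:7]2[N:6]=[CH:10][C@H:8]1[N:5]=[N:3]2`. C8-C2 and C7-C9 are the new bonds, and C2-C9 drops to a single bond. In the former ring, C8-N5, N3-C7, C10-C8 and C7-N6 each drop to a single bond, while N5-N3 rises to a double bond and C10-N6 rises to a double bond. The product is a bicycle with C7 and C8 as bridgeheads, linked by three bridges of two atoms each: N3 and N5, N6 and C10, C9 and C2. C2, C8, C7 and C9 are each drawn with a defined configuration. The energies are electronic, in the gas phase; each reaction energy is taken between the separate, relaxed molecules of the two sides; one set of geometries, optimised at B3LYP-D3(BJ)/def2-SVP, serves both levels. This step's reaction energy is -13.2 kcal/mol at M06-2X/def2-TZVP and -16.3 kcal/mol at ωB97M-V/def2-TZVP: a shift of -3.1 kcal/mol. For this class (586 counted steps), the median shift is -3.1 kcal/mol, with eight of ten between -3.7 kcal/mol and -2.6 kcal/mol; this step, one of those counted, lies inside that span. Given a further step of the class, the class's rule gives its reaction energy at ωB97M-V/def2-TZVP as the one at M06-2X/def2-TZVP less 3.1 kcal/mol; the margin is 0.6 kcal/mol, that span's farthest reach from its median; what the margin covers is the shift's spread among the counted steps, not the error of either level. Worked on this step, -13.2 kcal/mol less 3.1 kcal/mol makes -16.3 kcal/mol: the value at ωB97M-V/def2-TZVP, to the tenth.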